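`FC(F)(F)[C:6]([CH:4]=[CH2:3])=[O:9].CCO[CH:5]=[CH2:7]>>CCO[C@H:5]1[O:9][C:6](C(F)(F)F)=[CH:4][CH2:3][CH2:7]1`

`[CH2:3]=[CH:4][CH:6]=[O:9].CCO[CH:5]=[CH2:7]>>CCO[C@H:5]1[O:9][CH:6]=[CH:4][CH2:3][CH2:7]1`

As drawn, from left to right, either reaction is a hetero-Diels-Alder reaction of a heterodiene with an alkene.

Both reactions use the same alkene, ethyl vinyl ether: C5 carries the ethoxy group and C7 is the bare methylene end. Both also use the same four-atom heterodiene chain, C3, C4, C6 and O9, with a carbon-carbon double bond between C3 and C4 and a carbonyl between C6 and O9. Two new bonds form, C3-C7 and O9-C5. In the same step C3-C4 drops to a single bond, C6-O9 drops to a single bond, C7-C5 drops to a single bond, and C4-C6 rises to a double bond. No atom leaves either molecule. The one change is the acyl group on C4: a trifluoroacetyl group in the trifluoroacetyl member, a formyl group in the formyl member. The carbonyl of that group belongs to the reacting chain. What differs is the substituent on C6, a trifluoromethyl group in the trifluoroacetyl member and a hydrogen in the formyl member. C6 forms no new bond itself; it stands next to O9, which does. Each product is a dihydropyran, a six-membered ring of five carbons and one oxygen, with the ethoxy group on C5 and the ring double bond between C4 and C6.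

Which barrier is the lower is said only for gaps over 1.0 kcal/mol; all barriers here are electronic energies in the gas phase; the energies at both levels rest on the geometries optimised at B3LYP-D3(BJ)/def2-SVP; both members' barriers are counted from the separated molecules. At B3LYP-D3(BJ)/def2-SVP, the trifluoroacetyl member has a barrier of 3.9 kcal/mol and the formyl member one of 10.7 kcal/mol, a gap of 6.8 kcal/mol with the trifluoroacetyl member as the lower. At ωB97M-V/def2-TZVP the barrier is 11.3 kcal/mol for the trifluoroacetyl member and 17.9 kcal/mol for the formyl member: the trifluoroacetyl member has the lower barrier, by 6.6 kcal/mol. The barriers move by +7.4 kcal/mol for the trifluoroacetyl member and by +7.2 kcal/mol for the formyl member between B3LYP-D3(BJ)/def2-SVP and ωB97M-V/def2-TZVP; with its sign, as the formyl member's barrier less the trifluoroacetyl member's, the gap reads +6.8 kcal/mol and then +6.6 kcal/mol: a move of 0.2 kcal/mol. With 110 pairs of 138 reactions of this class counted, a barrier's move has a median size of 7.1 kcal/mol, a gap's move one of 0.3 kcal/mol, and eight of ten gaps move by no more than 0.5 kcal/mol; the order that is called at B3LYP-D3(BJ)/def2-SVP, in 65 pairs, stands at ωB97M-V/def2-TZVP in 60, is turned round in none and is too close to call in 5; the count takes in this pair too. With a further pair of the class in view, what the gap is at B3LYP-D3(BJ)/def2-SVP serves as the estimate at ωB97M-V/def2-TZVP, and eight of ten stay within 0.5 kcal/mol of that; a single barrier is another matter: its median move, 7.1 kcal/mol, is at least twice the gap's, 0.3 kcal/mol; how true either level is lies outside these numbers. Worked on this pair: a move of 0.2 kcal/mol, within the allowance of 0.5 kcal/mol; and the order stands: the lower barrier is the trifluoroacetyl member's at B3LYP-D3(BJ)/def2-SVP and at ωB97M-V/def2-TZVP.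

How often such an estimate holds was counted on some computed cases of the class; for further cases it may hold less often.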